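I start at the reactant end, with the two partners as drawn. The step is `CC[N+:9](=[CH2:2])[O-:1].CN(C)[C:3]#[C:4]C>>CC[N:9]1[CH2:2][C:3](N(C)C)=[C:4](C)[O:1]1`. As drawn, from left to right, this step is a 1,3-dipolar cycloaddition of a nitrone to an alkyne. I read the left side now. N9 carries the ethyl group and a positive formal charge. It has a double bond to the methylene carbon C2 and a single bond to O1, and O1 carries the negative formal charge. In the other partner, C3 and C4 are joined by a triple bond. C3 bears the dimethylamino group. C4 bears a methyl group.

Now the right side. C2 is bonded to C3, and O1 is bonded to C4. So two bonds form, C2-C3 and O1-C4. A ring of five atoms closes: N9, C2, C3, C4, O1. C2-N9 drops to a single bond. C3-C4 is a triple bond on the left and a double bond on the right. N9-O1 is drawn single on both sides. On the right, N9 and O1 carry no formal charge. O1 is bonded to both N9 and C4. C3 keeps its dimethylamino group and C4 keeps its methyl group. That is all I can read off the drawing, and I commit to it.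

Next I fix my terms for the path. What follows is electronic energy at B3LYP-D3(BJ)/def2-SVP in the gas phase wherever nothing else is named, with each barrier counted from the complex of the two partners. The bond orders are of Wiberg's kind, in the IAO basis and the charges are IAO charges. The path has a single stage.

My two bonds to look at are C2-C3 and O1-C4. Once 23% of the stretch of the path in which the bonds change lies behind, the electronic energy at B3LYP-D3(BJ)/def2-SVP in the gas phase has come to 15.4 kcal/mol above the complex of the two partners; C2-C3 measures 2.52 Å (bond order 0.13), O1-C4 measures 2.34 Å (0.13).

Where does the transition state lie? The transition state lies at 42% of the stretch of the path in which the bonds change.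

How high is the climb to it? The calculation gives a barrier in electronic energy above the complex of the two partners at B3LYP-D3(BJ)/def2-SVP in the gas phase that comes to 18.4 kcal/mol. Right beside it stands a barrier in electronic energy above the complex of the two partners at ωB97M-V/def2-TZVP//B3LYP-D3(BJ)/def2-SVP in the gas phase that comes to 20.9 kcal/mol.

Is this transition state early or late? At the transition state the two forming bonds stand, on average, at 30% of their change in bond order; under 40% counts as early and over 60% as late, so it is early; the per cent of the stretch measures something else, the place on the way.

I now go to the far side of the transition state, and I keep my eyes on C2 and C3, then on O1 and C4. Once 74% of the stretch of the path in which the bonds change lies behind, the electronic energy at B3LYP-D3(BJ)/def2-SVP in the gas phase has come to 0.3 kcal/mol above the complex of the two partners; C2-C3 measures 1.84 Å (bond order 0.77), O1-C4 measures 1.78 Å (0.70). The point at 74% of that stretch is not the path's end: its energy stands 39.9 kcal/mol above the minimum at the product end of the path. In the calculation the step has a -39.6 kcal/mol reaction energy in electronic energy between the minima at the two ends of the path at B3LYP-D3(BJ)/def2-SVP in the gas phase.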